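Study notes on one ring closure. The forecaster could see the structures, the two bonds that change, the level and the medium, and it could see no number from the calculation. The reaction as drawn: `c1c(cc(cc1CNC([C@@]1(C(C)C)CC[C@H](C1)[N:6](CCC[CH2:2][Br:9])[C@@H]1CSCC1)=O)C(F)(F)F)C(F)(F)F>>c1c(cc(CNC([C@@]2(C(C)C)CC[C@@H]([N+:6]3(CCC[CH2:2]3)[C@H]3CCSC3)C2)=O)cc1C(F)(F)F)C(F)(F)F.[Br-:9]`. The change drawn is a ring closure in which an amine drives out bromide from its own chain.

Reading the drawing: in the reactant N6 is a neutral nitrogen with three carbon neighbours, and one of them opens a chain of four carbons that runs out to C2, which carries Br9. N6-C2 forms and C2-Br9 breaks. In the product N6 bears a positive charge and sits in a new ring, and Br9 is a bromide anion.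

The forecaster reasoned that two neutral centres would become a cation and an anion, and it judged that this charge separation would be the main cost. It thought that in the gas phase only the mutual attraction of the charges and whatever the molecule offers would stabilise them. The forecaster assumed the tether would bend the angle at C2 away from straight. It reasoned that N6 would be fairly hindered by its two rings, and that this would raise the barrier somewhat. It thought the alkyl groups would help to stabilise the positive charge. The forecaster judged that an unhindered primary carbon and a good leaving group would lower the barrier. At the transition state it expected C2-Br9 to be greatly stretched, with substantial ionisation. It expected N6-C2 to be clearly longer than in the product but well developed.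

Now the calculation. The neural network potential OrbMol v2 gave coordinates and energies. A note for later me: gas-phase electronic energy is meant, measured from the minimum on the reactant side.

Energy comes first. This step has a barrier of 22.1 kcal/mol. The blind forecast of 23.0 kcal/mol for the barrier was 0.9 kcal/mol too high. Next comes a -8.0 kcal/mol reaction energy between the path's two minima, the products lying together as an ion pair. The barrier is that of one initial conformer.

Then the geometry of the saddle point. One convention for what follows: Wiberg bond orders stem from GFN2-xTB. The two changing bonds appear as N6-C2 with a bond order of 0.27 at the saddle and C2-Br9 with a bond order of 0.59.

On the bromide side, the geometry has C2-Br9 at 1.95 Å at the path's start and a C2-Br9 distance of 2.46 Å in the transition structure. The guess of 2.55 Å for C2-Br9 ended up 0.09 Å too long. Over at the nitrogen, the optimised structures show N6-C2 of length 1.53 Å at the product end of the path and an N6-C2 distance of 2.13 Å in the transition structure. The guess of 2.03 Å for N6-C2 ended up 0.10 Å too short. The potential was fitted to ωB97M-V/def2-TZVPD.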